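`[H]/N=[C:7](\[CH:4]=[N:8]\N)[C:6](C)(N)[CH3:9]`

An amino group and two methyl groups sit on C6, one of the methyl carbons being C9, which bears H9; next to C6 stands C7, which carries an imine nitrogen and links on to C4, and C4 is doubly bonded to N8, which bears a further amino group: `[H]/N=[C:7](\[CH:4]=[N:8]\N)[C:6](C)(N)[CH3:9]>>C[C:6](N)=[CH2:9].N=[C:7]=[CH:4][NH:8]N`. In this step a hydrogen-nitrogen bond forms, a carbon-carbon bond breaks, a carbon-hydrogen bond breaks, two carbon-carbon single bonds become double bonds and a carbon-nitrogen double bond becomes a single bond; the steps of its class, steps that start from one molecule, taken from a public data set and computed anew, all share this pattern of bonds between the same elements. The sorting looks at the changing bonds and at which of them share an atom, at nothing beyond in the molecule; the members hold up to 9 non-hydrogen atoms. The reactant `[H]/N=[C:7](\[CH:4]=[N:8]\N)[C:6](C)([CH3:9])N` is one open-chain molecule, and the six named atoms H9, C9, C6, C7, C4 and N8 are the reacting atoms. At the saddle point these reacting atoms form a ring of six atoms. C9-H9 breaks and N8-H9 forms, in the same step in which C6-C7 breaks, so one molecule gives two. C6-C9 rises to a double bond, C7-C4 rises to a double bond and C4-N8 drops to a single bond. The new methylene end C9 of `[CH2:9]=[C:6](C)N` bears two hydrogens, and C6 beside it bears the amino group and a methyl group. In `N=[C:7]=[CH:4][NH:8]N` C7 now bears two double bonds, one to its nitrogen and one to C4, and N8 bears the former H9 and its amino group on single bonds. The two barriers are taken from the minimum at the reactant end of the path; one level serves throughout, B3LYP-D3(BJ)/def2-SVP in the gas phase, for geometries and harmonic frequencies too; in this class one molecule passes through the saddle point. No vibration is ever at rest; what all of them keep at absolute zero is the zero-point energy, and its change enters the barrier. With zero-point energy the barrier of this step reads 59.1 kcal/mol, in electronic energy 64.4 kcal/mol: they differ by the correction, -5.3 kcal/mol. The class is counted over 33 steps: their median correction is -4.7 kcal/mol, and four in five of them fall between -5.4 kcal/mol and -3.7 kcal/mol; the step told here lies inside that range. Taking 4.7 kcal/mol off the electronic barrier of each of these steps gave the one with zero-point energy to within 1.0 kcal/mol in at least four cases in five: the margin to keep. What the median correction gives here, 59.7 kcal/mol, misses the computed 59.1 kcal/mol by 0.6 kcal/mol: inside the margin. On the same geometries the more reliable ωB97M-V/def2-TZVP gives this step an electronic barrier of 71.8 kcal/mol.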